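`O=C[C:6]([CH:4]=[CH2:5])=[CH2:7].C[C:1](c1ccco1)=[S:2]`

The ring to watch at the transition state holds six atoms: C1, S2, C5, C4, C6 and C7. They come from the two molecules of this reaction: `O=C[C:6]([CH:4]=[CH2:5])=[CH2:7].C[C:1](c1ccco1)=[S:2]>>C[C@:1]1(c2ccco2)[CH2:7][C:6](C=O)=[CH:4][CH2:5][S:2]1`.

The step drawn here, read from left to right, is a hetero-Diels-Alder reaction of a diene with a thiocarbonyl compound.

Start with the drawing. The diene carries an aldehyde group on C6, with a methylene end at C7 and a vinyl arm running through C4 to C5. The thiocarbonyl compound has a methyl group and a furan ring on C1, and C1 is double-bonded to S2. Two bonds form, C7-C1 and C5-S2. C1-S2 drops to a single bond, C7-C6 and C4-C5 drop to single bonds, and C6-C4 rises to a double bond. The product is a six-membered ring holding sulfur, with the aldehyde group still on C6 and with the methyl group and the furan ring both on C1.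

Anyone planning this reaction has two questions. How high is the barrier? And what number comes out when the same structures are scored at other levels?

The saddle point and the minima on both sides were optimised at B3LYP-D3(BJ)/def2-SVP in gas phase. Every other level used here is a single-point energy on those structures. What follows is electronic energy at B3LYP-D3(BJ)/def2-SVP in the gas phase, with each barrier counted from the separated molecules, wherever nothing else is named. The path computed for this step runs through the exo saddle point. For this step the calculation finds a 6.7 kcal/mol barrier above the separated molecules, in electronic energy at B3LYP-D3(BJ)/def2-SVP in the gas phase. Scoring the same structures again yields a 17.7 kcal/mol barrier above the separated molecules, in electronic energy at B3LYP/def2-SVP//B3LYP-D3(BJ)/def2-SVP in the gas phase. The next single point brings a 4.9 kcal/mol barrier above the separated molecules, in electronic energy at PBE0-D3(BJ)/def2-SVP//B3LYP-D3(BJ)/def2-SVP in the gas phase. The remaining one comes out as a 9.9 kcal/mol barrier above the separated molecules, in electronic energy at M06-2X/6-31G(d)//B3LYP-D3(BJ)/def2-SVP in the gas phase.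

And the two ends of the path, how far apart do they lie? The level that found the structures has a reaction energy that comes to -36.3 kcal/mol between the separate, relaxed molecules of the two sides, in electronic energy at B3LYP-D3(BJ)/def2-SVP in the gas phase. Next stands a reaction energy that comes to -25.8 kcal/mol between the separate, relaxed molecules of the two sides, in electronic energy at B3LYP/def2-SVP//B3LYP-D3(BJ)/def2-SVP in the gas phase. The following single point yields a reaction energy that comes to -46.2 kcal/mol between the separate, relaxed molecules of the two sides, in electronic energy at PBE0-D3(BJ)/def2-SVP//B3LYP-D3(BJ)/def2-SVP in the gas phase. The remaining one gives a reaction energy that comes to -41.6 kcal/mol between the separate, relaxed molecules of the two sides, in electronic energy at M06-2X/6-31G(d)//B3LYP-D3(BJ)/def2-SVP in the gas phase.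

Back to the barrier, and to the size of each shift, taken in the same order. For the dispersion term, at B3LYP-D3(BJ)/def2-SVP, in electronic energy, the D3(BJ) dispersion term lowers the barrier, counted from the separated molecules, by 11.0 kcal/mol. For the next single point, in electronic energy in the gas phase, the change from B3LYP-D3(BJ)/def2-SVP to PBE0-D3(BJ)/def2-SVP//B3LYP-D3(BJ)/def2-SVP lowers the barrier, counted from the separated molecules, by 1.8 kcal/mol. And for the remaining one, in electronic energy in the gas phase, the change from B3LYP-D3(BJ)/def2-SVP to M06-2X/6-31G(d)//B3LYP-D3(BJ)/def2-SVP raises the barrier, counted from the separated molecules, by 3.2 kcal/mol.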